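The groups on the reacting atoms can be read off the drawn reaction, `CC(=O)[C:7](C)=[N+:9]=[N-:6].COC[N:2]=[CH2:8]>>COC[N:2]1[N:6]=[N:9][C@:7](C)(C(C)=O)[CH2:8]1`.

As drawn, from left to right, this step is a 1,3-dipolar cycloaddition of a diazo compound to an imine.

Which atoms of the diazo compound take part? C7 is the diazo carbon. It bears a methyl group and an acetyl group, and it is doubly bonded to N9. N9 is the central nitrogen, with a formal positive charge, and N6 is the terminal nitrogen, with a formal negative charge. The carbonyl carbon of the acetyl group stands directly on C7, and neither the acetyl group nor the methyl group has a bond among those that change.

Which atoms of the imine take part? C8 is a methylene end with two hydrogens, doubly bonded to N2. N2 carries the methoxymethyl group, in which one carbon links N2 to an ether oxygen, and that oxygen bears a methyl group.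

Which bonds change? C7-C8 forms, a new carbon-carbon bond between the diazo carbon and the methylene end. N6-N2 forms, a new nitrogen-nitrogen bond between the terminal nitrogen and the imine nitrogen. C7-N9 drops to a single bond. C8-N2 drops to a single bond. N9-N6 is drawn double on both sides of the arrow.

What is new in the product? A ring of five atoms closes, running through N2, N6, N9, C7 and C8. C7 now bears its methyl and acetyl groups as a ring carbon with four different neighbours, and it is drawn with a defined configuration. C8 keeps two hydrogens, and N2 keeps the methoxymethyl group. The product is drawn with no formal charges, and every atom of the two reactants stands in it.

In this class two molecules meet at the saddle point; level, geometries and harmonic frequencies: B3LYP-D3(BJ)/def2-SVP; ideal gases, 298.15 K, 1 atm each; barriers count from the separated molecules.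

The Gibbs free energy of activation is the electronic barrier plus the changes in zero-point energy and thermal enthalpy, plus the entropy term, which is minus the temperature times the change in entropy.

In electronic energy 13.9 kcal/mol, in free energy 29.0 kcal/mol: this reaction's correction comes to +15.1 kcal/mol.

The entropy term alone comes to +14.4 kcal/mol: at the saddle point two molecules move as one unit, and free motion has turned into vibration.

In the 54 reactions counted for this class the median correction is +14.7 kcal/mol, four in five from +13.8 kcal/mol to +15.8 kcal/mol; here it lies inside that range.

For a further reaction of the class: its electronic barrier plus 14.7 kcal/mol, margin 1.1 kcal/mol: enough in at least four of five counted reactions.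

This reaction's own sum, 28.6 kcal/mol, misses the computed 29.0 kcal/mol by 0.4 kcal/mol: inside the margin.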